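The bonds at stake, named by their atom labels, stand in the labelled reaction: `C/C=C(/N)O[C-:6]=[NH2+:9].[CH4:2]>>C/C=C(/N)O[CH:6]([NH2:9])[CH3:2]`. A class means here the same pattern of bonds that form, break or change their order, between the same elements; its members are steps of two public data sets, computed anew. C6-H2 and C6-C2 have to be made, and C2-H2 has to be broken. In the same step, C6-N9 drops to a single bond.

One reactant, `C/C=C(/N)O[C-:6]=[NH2+:9]`, is an open chain. C6 stands at one end of it and has two neighbours as drawn: a chain oxygen on a single bond and N9 on a double bond. C6 carries a formal minus charge and bears no hydrogen. N9 carries a formal plus charge and bears two hydrogens. Beyond the oxygen comes a carbon-carbon double bond. The alkene carbon joined to that oxygen also bears an amino group, and the other alkene carbon bears a methyl group and one hydrogen. The single bond from C6 to the chain oxygen stays in place, and so does the alkene.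

The other reactant is methane, `[CH4:2]`. C2 is its carbon and H2 is one of its four hydrogens. The three further hydrogens on C2 stay on it through the step.

At the saddle point, C6, H2 and C2 form a ring of three atoms, and C6-N9 lies outside that ring.

The product `C/C=C(/N)O[CH:6]([CH3:2])[NH2:9]` is neutral, with both formal charges gone. Its new bonds are C6-H2 and C6-C2: C6 now bears the former H2, a methyl group built on C2, N9 as an amino group, and the chain oxygen.

On geometries from B3LYP-D3(BJ)/def2-SVP throughout: electronic energies in the gas phase, with barriers from the separated molecules. The barrier of this step: 45.9 kcal/mol at M06-2X/def2-TZVP; 47.4 kcal/mol at ωB97M-V/def2-TZVP; the move, +1.5 kcal/mol. Eight of ten of the 48 steps of its class computed alike show a move between +0.1 kcal/mol and +1.9 kcal/mol, with a median of +1.0 kcal/mol: this step lies inside that span. A next step of this class computed alike: its barrier at M06-2X/def2-TZVP plus the class's median, give or take 0.9 kcal/mol, is what to expect at ωB97M-V/def2-TZVP: it held in eight of ten or more of these steps. For this step too the sum came within the allowance: 46.9 kcal/mol, 0.5 kcal/mol from its barrier at ωB97M-V/def2-TZVP; without the median added the miss is 1.5 kcal/mol; this step is itself among the 48 steps counted.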